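Two ring carbons stand out in the drawing `CO[B:9](OC)[C@@H:8]1[CH:5]=[CH:4][CH:2]=[C:1]1Br>>CO[B:9](OC)[C@H:5]1[CH:8]=[C:1](Br)[CH:2]=[CH:4]1`: C8, which carries the dimethoxyboryl group and a hydrogen, and its neighbour C5, which carries a hydrogen alone. The other neighbour of C8 is C1, which bears the bromine. The ring holds five carbon atoms. On the right of the arrow, boron sits on C5, whose neighbours are C8 and C4, and the bromine stays on C1, now separated from the boryl carbon by C8.

As drawn, from left to right, this step is a [1,5]-sigmatropic shift of a boryl group around a cyclopentadiene ring.

B9-C5 forms and B9-C8 breaks in the same step. C8-C1 rises to a double bond and C5-C4 drops to a single bond. C4-C2 rises to a double bond and C2-C1 drops to a single bond.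

From these structures the forecaster reasoned that the empty p orbital on boron would accept electron density from the ring during the transfer. It reasoned that the lone pairs of the two methoxy groups would dampen that acceptance and raise the barrier. On the energy balance the forecaster argued that the boryl group and the bromine would stand adjacent in the reactant and that the shift to C5 would relieve that contact. It expected the electronic stabilization of the diene to stay about the same at both ends, with bromine on a trisubstituted alkene carbon. The forecaster concluded that the product should lie below the reactant.

From here on, unless the sentence names something else, read every energy as electronic energy at ωB97M-V/def2-TZVP on geometries from B3LYP-D3(BJ)/def2-SVP in the gas phase and every barrier as measured from the reactant at its lowest located minimum. For the passage of boron between the two ring positions, the calculation finds a 14.5 kcal/mol barrier above the reactant at its lowest located minimum, in electronic energy at ωB97M-V/def2-TZVP//B3LYP-D3(BJ)/def2-SVP in the gas phase. As to the barrier, the blind forecast of 17.0 kcal/mol for the barrier in electronic energy above the reactant at its lowest located minimum at ωB97M-V/def2-TZVP//B3LYP-D3(BJ)/def2-SVP in the gas phase proved 2.5 kcal/mol too high.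

The next question is what other levels assign to the same structures. The barrier in electronic energy above the reactant at its lowest located minimum in the gas phase, always with the saddle point and the minima on both sides as optimised at B3LYP-D3(BJ)/def2-SVP, comes to 14.8 kcal/mol at B3LYP-D3(BJ)/def2-SVP, 15.6 kcal/mol at B3LYP-D3(BJ)/def2-TZVP, 12.3 kcal/mol at M06-2X/6-31G(d), 14.0 kcal/mol at ωB97X-D/def2-SVP and 14.5 kcal/mol at ωB97M-V/def2-TZVP. One comparison stays within a single functional: set against B3LYP-D3(BJ)/def2-SVP, B3LYP-D3(BJ)/def2-TZVP//B3LYP-D3(BJ)/def2-SVP moves the barrier, counted from the reactant at its lowest located minimum, by 0.8 kcal/mol: the two values count as about the same; both barriers are in electronic energy in the gas phase. For the second comparison, set against B3LYP-D3(BJ)/def2-SVP, M06-2X/6-31G(d)//B3LYP-D3(BJ)/def2-SVP lowers the barrier, counted from the reactant at its lowest located minimum, by 2.5 kcal/mol; both barriers are in electronic energy in the gas phase. And in the third, set against B3LYP-D3(BJ)/def2-SVP, ωB97X-D/def2-SVP//B3LYP-D3(BJ)/def2-SVP moves the barrier, counted from the reactant at its lowest located minimum, by 0.8 kcal/mol: the two values count as about the same; both barriers are in electronic energy in the gas phase.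

Where the step leads is the last question. The path ends at a 0.7 kcal/mol reaction energy between the minima at the two ends of the path, in electronic energy at ωB97M-V/def2-TZVP//B3LYP-D3(BJ)/def2-SVP in the gas phase. The same path also carries a 1.0 kcal/mol reaction energy between the minima at the two ends of the path, in electronic energy at B3LYP-D3(BJ)/def2-SVP in the gas phase. A further entry is a -1.0 kcal/mol reaction energy between the reactant and the product, each at its lowest located minimum, in electronic energy at ωB97M-V/def2-TZVP//B3LYP-D3(BJ)/def2-SVP in the gas phase. The blind forecast of -1.5 kcal/mol for the reaction energy in electronic energy between the reactant and the product, each at its lowest located minimum at ωB97M-V/def2-TZVP//B3LYP-D3(BJ)/def2-SVP in the gas phase proved 0.5 kcal/mol too low, which counts as a hit.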